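Let us start with what the forecaster has on the board and what it lacks. It has the two drawn molecules, the product, the list of bonds that change, and the level and medium being asked about. It has no energy, no length, no bond order. We write the reaction out once with its labels: `CC(=O)O/[CH:5]=[CH:7]/[CH:9]=[CH2:2].N#C[CH:4]=[CH2:8]>>CC(=O)O[C@@H:5]1[CH:7]=[CH:9][CH2:2][CH2:8][C@@H:4]1C#N`. To fix the names, partner A is `[CH2:2]=[CH:9]/[CH:7]=[CH:5]/OC(C)=O`, which bears C2, C5, C7 and C9, and partner B is `[CH2:8]=[CH:4]C#N`, which bears C4 and C8.

Reading the drawing is free for everybody. C2-C8 forms and C5-C4 forms, so a six-membered carbocycle closes. C5 carries the acetoxy group and C4 carries the cyano group, while C2 and C8 are methylene ends. In the product the ester group and the cyano group stand on neighbouring ring carbons.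

Now the forecaster's line of thought. The forecaster reasoned that the ester oxygen feeds the four-carbon unit and that the cyano group pulls on the two-carbon unit. It reasoned that the two ends of each molecule are unequal, so the two new bonds should differ in length at the saddle point. The forecaster expected the bond between the two substituted carbons to be the longer one, and it expected the bond between the two methylene ends to be the shorter one. For the barrier, the forecaster judged the pair to be only moderately activated, and it guessed a height to suit that. The forecaster thought the reaction releases energy, so the saddle point should come early along the way.

We turn to the optimised saddle point, where the reacting atoms form a ring of six atoms in the endo arrangement. For the bond between the methylene ends we find C2-C8 at 2.07 Å at the transition state. The forecast of 2.18 Å for C2-C8 came out 0.11 Å too long, which counts as a hit. The other new bond, between the two substituted carbons, shows up as C5-C4 at 2.53 Å. On this second distance, the forecast of 2.42 Å for C5-C4 came out 0.11 Å too short, which counts as a hit.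

Next we ask how far each bond has come, and for that we need one convention: by bond order is meant the Wiberg bond order in the IAO basis, by charge the IAO charge, at B3LYP-D3(BJ)/def2-SVP. By that yardstick, C2-C8 has covered 46% of the way to its product bond order at the transition state, and C5-C4 has covered 23% of the way to its product bond order. Over both of them, on average the two forming bonds stand at 35% of their change in bond order. As to where the saddle point lies, the blind forecast that the transition state would be early holds: the saddle point is early.

That leaves the height of the climb. A word on bookkeeping before we write an energy on the board: unless something else is named, an energy here is an electronic energy at ωB97M-V/def2-TZVP on geometries from B3LYP-D3(BJ)/def2-SVP in the gas phase, and a barrier is counted from the separated molecules. The geometry level by itself yields a barrier of 8.8 kcal/mol in electronic energy above the separated molecules at B3LYP-D3(BJ)/def2-SVP in the gas phase. With the single point on top, the calculation arrives at a barrier of 16.0 kcal/mol in electronic energy above the separated molecules at ωB97M-V/def2-TZVP//B3LYP-D3(BJ)/def2-SVP in the gas phase. Set against that number, the blind forecast of 21.5 kcal/mol for the barrier in electronic energy above the separated molecules at ωB97M-V/def2-TZVP//B3LYP-D3(BJ)/def2-SVP in the gas phase came out 5.5 kcal/mol too high.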